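`O=[S@@:8]1[CH2:7][CH:2]=[CH:9][CH2:1][O:6]1>>O=[S:8]=[O:6].[CH2:7]=[CH:2][CH:9]=[CH2:1]`

`O=[S@@:8]1[CH2:7][C:2](c2cccc(C(F)(F)F)c2)=[CH:9][CH2:1][O:6]1>>O=[S:8]=[O:6].FC(F)(F)c1cccc([C:2](=[CH2:7])[CH:9]=[CH2:1])c1`

The pair shown is made of two reactions of a single class: from left to right as drawn, a retro-hetero-Diels-Alder loss of sulfur dioxide from a sultine to a diene each time.

One group separates the two drawings: C2 carries a hydrogen in the hydrogen member and a 3-(trifluoromethyl)phenyl group in the 3-(trifluoromethyl)phenyl member. On the left-hand side of each member stands a single molecule, the sultine, a six-membered ring running S8, C7, C2, C9, C1, O6 and back to S8, with a double bond between C2 and C9 and an oxygen outside the ring doubly bonded to S8. On the right-hand side of each stand two separate molecules, sulfur dioxide and a diene. The sulfur dioxide holds S8 and O6; the diene holds the chain C7, C2, C9, C1. C7-S8 breaks and C1-O6 breaks, and the right-hand side has no ring of this kind. The right-hand side has three double bonds that the left-hand side lacks: C7-C2, C9-C1 and O6-S8. C2-C9 drops to a single bond. The changed group stands directly on C2, an atom whose bonds change, on both sides of the arrow: on the left it is on a ring carbon of the double bond, on the right on an inner carbon of the diene, bonded to C9 and doubly bonded to the methylene end C7. The trifluoromethyl group sits further off, on the benzene ring of that substituent, at the third position counted from the ring carbon attached to C2.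

For both members the reaction energy is taken between the separate, relaxed molecules of the two sides, right-hand side less left-hand side; at neither level is a structure relaxed again: reactants and products stand as optimised at B3LYP-D3(BJ)/def2-SVP; lower means more negative or less positive, and a lower member is named only where the two differ by more than 1.0 kcal/mol; what is compared throughout is the electronic reaction energy in the gas phase.

At B3LYP-D3(BJ)/def2-SVP the hydrogen member shows a reaction energy of 14.4 kcal/mol, the 3-(trifluoromethyl)phenyl member one of 16.1 kcal/mol; the difference comes to 1.7 kcal/mol, and the lower value belongs to the hydrogen member.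

At ωB97M-V/def2-TZVP the reaction energy of the hydrogen member is 8.8 kcal/mol and that of the 3-(trifluoromethyl)phenyl member 9.7 kcal/mol; the two differ by 0.9 kcal/mol: too close to call.

Subtracting the hydrogen member's reaction energy from the 3-(trifluoromethyl)phenyl member's gives the energy of a formal exchange: the 3-(trifluoromethyl)phenyl member's reaction forwards, the hydrogen member's backwards.

The shifts from B3LYP-D3(BJ)/def2-SVP to ωB97M-V/def2-TZVP are -5.6 kcal/mol (the hydrogen member) and -6.4 kcal/mol (the 3-(trifluoromethyl)phenyl member); the difference reads +1.7 kcal/mol at B3LYP-D3(BJ)/def2-SVP and +0.9 kcal/mol at ωB97M-V/def2-TZVP and so changes by 0.8 kcal/mol.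

The count for this class covers 240 pairs built from 221 reactions: this change of level shifts a reaction energy by 5.6 kcal/mol and the difference within a pair by 0.4 kcal/mol, median sizes; in eight pairs out of ten the difference changes by at most 1.4 kcal/mol; ranking is possible at B3LYP-D3(BJ)/def2-SVP for 132 pairs: at ωB97M-V/def2-TZVP the ranking comes out the same in 105, opposite in none, too close to call in 27; this pair is part of that count.

For one more pair from the class, carry the difference at B3LYP-D3(BJ)/def2-SVP over unchanged; eight times out of ten the difference at ωB97M-V/def2-TZVP lies within 1.4 kcal/mol of that; in 105 of the 132 ranked pairs the lower member stays the same; single reaction energies are shifted at least twice as much, 5.6 kcal/mol against 0.4 kcal/mol in the median; the accuracy of either level is not what these counts test.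

In this pair the difference changes by 0.8 kcal/mol, within the rule's 1.4 kcal/mol; the ranking that can be given at B3LYP-D3(BJ)/def2-SVP, with the hydrogen member lower, is too close to call at ωB97M-V/def2-TZVP.

How often such an estimate holds was counted on some computed cases of the class; for further cases it may hold less often.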